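In `CN(C)[CH:4](C)[CH2:9][C:7](C)=O>>C[CH:7]=O.CN(C)[C:4](C)=[CH2:9]`, C4 carries a dimethylamino group, a methyl group and the hydrogen H4, and its neighbour C9 is a methylene carbon bonded on its other side to C7, a carbonyl carbon with a methyl group. A class here gathers steps in which the same bonds change; in this step a carbon-hydrogen bond forms, a carbon-carbon bond breaks, a carbon-hydrogen bond breaks and a carbon-carbon single bond becomes a double bond; its fellow members are steps that start from one molecule, from two public data sets, recomputed here. In the steps of one class the same bonds change and the same ones share an atom; the members have at most 10 non-hydrogen atoms. The reactant, `C[C:7](=O)[CH2:9][CH:4](C)N(C)C`, is an open-chain ketone that also holds a tertiary amine; the nitrogen of that amine is bonded to C4, two carbons away from the carbonyl carbon C7. C4 bears four different groups, and C9 bears two hydrogens besides its two carbon neighbours. H4 starts on C4 and ends on C7: the C4-H4 bond breaks and the C7-H4 bond forms. The C9-C7 bond breaks in the same step, which divides the chain between the methylene carbon and the carbonyl carbon and gives two molecules. At the saddle point the reacting atoms C4, C9, C7 and H4 form a ring of four atoms. One product is acetaldehyde, `C[CH:7]=O`, in which C7 now bears the former H4 as the aldehyde hydrogen; the other is the enamine `[CH2:9]=[C:4](C)N(C)C`, in which C4-C9 is a new double bond and C9 is a terminal methylene end. The geometries come from B3LYP-D3(BJ)/def2-SVP; the barriers, electronic energies in the gas phase, count from the minimum at the reactant end of the path. This step's barrier reads 55.0 kcal/mol at B3LYP/def2-SVP and 54.1 kcal/mol at B3LYP-D3(BJ)/def2-SVP, a move by -0.9 kcal/mol. For that change the class's median is -0.2 kcal/mol over 309 steps computed alike; eight of ten lie between -0.6 kcal/mol and +0.3 kcal/mol; this step lies under the lower end of that span. The class's median move is small, -0.2 kcal/mol, so it is the allowance that counts; the barrier at B3LYP-D3(BJ)/def2-SVP of a next step computed alike is estimated by its barrier at B3LYP/def2-SVP with the class's median added, give or take 0.5 kcal/mol: of the steps counted, eight of ten or more bear that out. If nothing is added, this step's barrier at B3LYP/def2-SVP is 0.9 kcal/mol off the one at B3LYP-D3(BJ)/def2-SVP; with the median added the sum reads 54.8 kcal/mol and misses by 0.7 kcal/mol: outside the allowance. This step is itself among the 309 steps counted.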